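`C[C:4]([CH3:9])=[C:2](C)[N-:10][N+:5]#[C:8]c1ccccc1`

A phenyl ring sits on C8, the carbon at the end of the nitrile imine unit, and two methyl groups sit on C4, one of them being C9, in the step drawn as `C[C:4]([CH3:9])=[C:2](C)[N-:10][N+:5]#[C:8]c1ccccc1>>C[C:4](=[CH2:9])/[C:2](C)=[N:10]\[N:5]=[CH:8]\c1ccccc1`. The step drawn here, read from left to right, is a [1,6] shift of hydrogen from a methyl group, cis to the dipole on the far carbon of the vinyl group, to the nitrile carbon of an N-vinyl nitrile imine, giving an azine. This shift is one of two rival steps of this nitrile imine, and this calculation does not show it to beat the other, ring closure to a 4H-pyrazole. On the left stands an open-chain nitrile imine. C8 is triple-bonded to N5, N5 carries the formal plus charge, and N10 next to it carries the formal minus charge. N10 is joined to C2, which bears a methyl group of its own and is double-bonded to C4. H9 is one of the three hydrogens on C9. On the right stands an azine with no formal charges, with N10 and N5 joined in the middle of the chain. H9 passes from C9 to C8: the H9-C8 bond is new and the H9-C9 bond is gone. C8 carries the former H9 beside the phenyl ring on this side, and N5-C8 is drawn double where it was drawn triple. C9-C4 rises to a double bond, which makes C9 a methylene end. C2-N10 rises to a double bond, and C4-C2 drops to a single bond. One set of geometries, optimised at B3LYP-D3(BJ)/def2-SVP, serves both levels; by reaction energy is meant the difference between the reactant and the product, each at its lowest located minimum; the energies are electronic, in the gas phase. At B3LYP-D3(BJ)/def2-SVP this step's reaction energy is -21.2 kcal/mol; at B3LYP-D3(BJ)/def2-TZVP it is -22.8 kcal/mol: the reaction energy shifts by -1.6 kcal/mol. In this class, with 99 steps counted, shifts run from -1.9 kcal/mol to -0.7 kcal/mol in eight cases of ten, with a median of -1.4 kcal/mol; this step is among those counted and lies inside that span. For a further step in this class, the class's rule gives that step's reaction energy at B3LYP-D3(BJ)/def2-TZVP as the one at B3LYP-D3(BJ)/def2-SVP less 1.4 kcal/mol, with a margin of 0.7 kcal/mol, that span's farthest reach from its median; the margin is on the shift between the two levels alone, not on how accurate either level is. Applied to this step, the rule turns -21.2 kcal/mol into -22.6 kcal/mol (less 1.4 kcal/mol), where B3LYP-D3(BJ)/def2-TZVP gives -22.8 kcal/mol; the difference, 0.2 kcal/mol, is inside the margin; without the median shift the two values lie 1.6 kcal/mol apart.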